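`CCOC(=O)[C@@H]1[C@@H](C)[C@@H:7]2[CH:6]=[CH:4][C@H:5]1[C:3](=O)[O:8]2`

Notes to self on this lactone. C7 carries the ring oxygen O8 and C5 carries the carbonyl carbon C3, so O8 and C3 form a bridge between those two carbons. C6 and C4 are doubly bonded and form a second bridge. The ester group sits on the carbon next to C5, and the methyl group sits on the carbon next to C7.

The step as drawn: `CCOC(=O)[C@@H]1[C@@H](C)[C@@H:7]2[CH:6]=[CH:4][C@H:5]1[C:3](=O)[O:8]2>>O=[C:3]=[O:8].CCOC(=O)[C@@H]1[C@@H](C)[CH:7]=[CH:6][CH:4]=[CH:5]1`. The step drawn here, read from left to right, is a retro-Diels-Alder loss of carbon dioxide from the bicyclic adduct of a 2-pyrone and an alkene. C5-C3 and C7-O8 break. C5-C4, C6-C7 and O8-C3 rise to double bonds, and C4-C6 drops to a single bond.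

The forecaster reasoned that carbon dioxide was a very stable departing fragment and that the carbon-oxygen bond at C7 was weaker than a carbon-carbon bond. The forecaster thought the ester group and the methyl group would perturb the barrier only slightly, because neither would conjugate strongly with the forming diene or block the motion. The forecaster reasoned that two new pi bonds, the extra stability of carbon dioxide and the opening of the bridged frame would outweigh the two broken single bonds. The products should lie clearly below the reactant.

How high is the climb? First the convention: barriers are counted from the reactant at its lowest located minimum; unless something else is named they are given in electronic energy, in the gas phase, at ωB97M-V/def2-TZVP//B3LYP-D3(BJ)/def2-SVP. The calculation finds a barrier of 38.7 kcal/mol in electronic energy above the reactant at its lowest located minimum at ωB97M-V/def2-TZVP//B3LYP-D3(BJ)/def2-SVP in the gas phase. The blind forecast of 30.0 kcal/mol for the barrier in electronic energy above the reactant at its lowest located minimum at ωB97M-V/def2-TZVP//B3LYP-D3(BJ)/def2-SVP in the gas phase was 8.7 kcal/mol too low.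

Zero-point motion comes in first, with a barrier of 36.2 kcal/mol in electronic energy with zero-point energy above the reactant at its lowest located minimum at ωB97M-V/def2-TZVP//B3LYP-D3(BJ)/def2-SVP in the gas phase. Enthalpy comes next, with a barrier of 36.5 kcal/mol in enthalpy above the reactant at its lowest located minimum at ωB97M-V/def2-TZVP//B3LYP-D3(BJ)/def2-SVP in the gas phase. The free-energy ladder opens with a barrier of 35.9 kcal/mol in free energy (harmonic, 1 atm) above the reactant at its lowest located minimum at ωB97M-V/def2-TZVP//B3LYP-D3(BJ)/def2-SVP in the gas phase.

Low modes after Grimme means that each vibration's entropy lies between that of a harmonic oscillator and that of a free rotor, closer to the rotor the softer the vibration, while zero-point energy and enthalpy stay harmonic. That treatment gives a barrier of 35.9 kcal/mol in free energy (low modes after Grimme, 1 atm) above the reactant at its lowest located minimum at ωB97M-V/def2-TZVP//B3LYP-D3(BJ)/def2-SVP in the gas phase. The other standard state shows a barrier of 35.9 kcal/mol in free energy (harmonic, 1 M) above the reactant at its lowest located minimum at ωB97M-V/def2-TZVP//B3LYP-D3(BJ)/def2-SVP in the gas phase. With both changes in place, the saddle point stands at a barrier of 35.9 kcal/mol in free energy (low modes after Grimme, 1 M) above the reactant at its lowest located minimum at ωB97M-V/def2-TZVP//B3LYP-D3(BJ)/def2-SVP in the gas phase.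

A second starting point is the minimum at the reactant end of the path. Counted from there, the saddle point has a barrier of 38.5 kcal/mol in electronic energy above the minimum at the reactant end of the path at ωB97M-V/def2-TZVP//B3LYP-D3(BJ)/def2-SVP in the gas phase.

Last, where the step leads. The path ends with a reaction energy in electronic energy between the minima at the two ends of the path at ωB97M-V/def2-TZVP//B3LYP-D3(BJ)/def2-SVP in the gas phase that comes to -3.0 kcal/mol. The geometry method shows a reaction energy in electronic energy between the minima at the two ends of the path at B3LYP-D3(BJ)/def2-SVP in the gas phase that comes to -6.1 kcal/mol. The relaxed fragments show a reaction energy in electronic energy between the separate, relaxed molecules of the two sides at ωB97M-V/def2-TZVP//B3LYP-D3(BJ)/def2-SVP in the gas phase that comes to -0.8 kcal/mol. The blind forecast of -15.0 kcal/mol for the reaction energy in electronic energy between the separate, relaxed molecules of the two sides at ωB97M-V/def2-TZVP//B3LYP-D3(BJ)/def2-SVP in the gas phase was 14.2 kcal/mol too low.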